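Start with the groups in `[H]/N=[C:2](\[NH:4]O)[NH:5][CH:1]=C>>C=[CH:1][NH:4]O.N=[C:2]=[NH:5]`: C1 is the inner carbon of a vinyl group on N5, N4 bears a hydroxyl group, and C2 bears a third nitrogen, an imine nitrogen. A carbon-nitrogen bond forms, two carbon-nitrogen bonds break and a carbon-nitrogen single bond becomes a double bond: this pattern the step shares with the other members of its class, steps that start from one molecule, all from a public data set, all recomputed alike. Of a structure only the changing bonds, and which of them have an atom in common, decide on membership; 10 non-hydrogen atoms is the largest member's size. What kind of molecule do you have in `[H]/N=[C:2](\[NH:4]O)[NH:5][CH:1]=C`? It is one open chain with no ring as drawn, and C2 is its centre: a double bond joins C2 to the imine nitrogen, and single bonds join it to N4 and N5. N4 and N5 each bear one hydrogen as well. What has to happen at these atoms? The vinyl group changes nitrogen: N4-C1 forms and N5-C1 breaks. In the same step N4-C2 breaks and N5-C2 rises to a double bond. Where are the reacting atoms at the saddle point? N4, C1, N5 and C2 form a ring of four atoms there. And what do you get at the end? You get two molecules: `C=[CH:1][NH:4]O`, in which N4 now bears the vinyl group, and `N=[C:2]=[NH:5]`, in which C2 has a double bond to each of its two nitrogens. The geometries come from B3LYP-D3(BJ)/def2-SVP; the barriers, electronic energies in the gas phase, count from the minimum at the reactant end of the path. This step's barrier reads 75.6 kcal/mol at M06-2X/def2-TZVP and 74.3 kcal/mol at ωB97M-V/def2-TZVP, a move by -1.3 kcal/mol. Its class, 162 steps computed alike, has a median of -1.2 kcal/mol for that change, with eight of ten from -1.9 kcal/mol to -0.5 kcal/mol: this step lies inside that span. For a next step of this class computed alike, add the class's median to its barrier at M06-2X/def2-TZVP and allow 0.7 kcal/mol either way for the barrier at ωB97M-V/def2-TZVP: eight of ten or more of the counted steps lay inside. With nothing added this step's barriers at M06-2X/def2-TZVP and at ωB97M-V/def2-TZVP lie 1.3 kcal/mol apart; with the median added the sum reads 74.4 kcal/mol and misses by 0.1 kcal/mol: within the allowance. The 162 steps counted include this step.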